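Start with what you can read off the drawing, the groups on and next to the atoms that react: `C[C:3]#[N+:6][S-:1].C[C:9]1=[CH:2]CCCC1=O>>C[C:3]1=[N:6][S:1][C@@H:2]2CCCC(=O)[C@:9]12C`. As drawn, from left to right, this step is a 1,3-dipolar cycloaddition of a nitrile sulfide to an alkene.

What do you see in the nitrile sulfide? C3 carries a methyl group and is triply bonded to N6. N6 carries the formal positive charge, and S1, at the end of the chain, carries the formal negative charge and has no substituent.

And the alkene? It is a six-membered ring ketone with the carbon-carbon double bond C9-C2 inside the ring. C9 carries a methyl group and is bonded directly to the carbonyl carbon. C2 carries one hydrogen and is bonded to a ring methylene group.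

Which atom meets which? The labels tell you: C3 binds C9, and S1 binds C2. So two bonds form, C3-C9 and S1-C2. C9-C2 drops to a single bond, and C3-N6, drawn triple, drops to a double bond. The carbonyl group takes part in none of these changes.

What is new in the product? It has a five-membered ring of sulfur, nitrogen and three carbons, fused to the six-membered ring, and the formal charges are gone. C9 now bears four carbons: its methyl group, C3, C2 and the carbonyl carbon. C2 bears S1, C9, its hydrogen and the ring methylene group. C3 keeps its methyl group and has its double bond to N6, and S1 links N6 to C2.

Geometries from B3LYP-D3(BJ)/def2-SVP; on them electronic energies in the gas phase, barriers from the complex of the two partners. From the separated molecules this step's barrier at B3LYP-D3(BJ)/def2-SVP reads 0.9 kcal/mol; they first bind to a complex 12.1 kcal/mol below them, and from that complex the barriers here are counted. The depth of the complex is no sharp number here: in a double-zeta basis close partners borrow each other's basis functions, and that lowers both the complex and the transition state by a few kcal/mol against the separated molecules. This step's barrier is 13.0 kcal/mol at B3LYP-D3(BJ)/def2-SVP and 13.7 kcal/mol at B3LYP-D3(BJ)/def2-TZVP: it moves by +0.7 kcal/mol. Of its class 667 steps are computed alike: for them that move has a median of +0.7 kcal/mol, and eight of ten lie between +0.1 kcal/mol and +1.1 kcal/mol: this step lies inside that span. In eight of ten or more of these steps the class's median, added to the barrier at B3LYP-D3(BJ)/def2-SVP, gave the barrier at B3LYP-D3(BJ)/def2-TZVP to within 0.6 kcal/mol: on a next step of the class computed alike allow for that much. For this step too the sum came within the allowance: 13.7 kcal/mol, 0.0 kcal/mol from its barrier at B3LYP-D3(BJ)/def2-TZVP; taken as it is, the barrier at B3LYP-D3(BJ)/def2-SVP misses that at B3LYP-D3(BJ)/def2-TZVP by 0.7 kcal/mol; this step is itself among the 667 steps counted.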